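Bonds to make and break, reading `CC(C)/[CH:9]=[S+:7]/[O-:4].C[C:5](C)=[CH:8]C(F)F>>CC(C)[C@@H:9]1[S:7][O:4][C:5](C)(C)[C@H:8]1C(F)F`: C9-C8 and O4-C5 are the new bonds. Nothing is drawn as breaking outright. C9-S7 drops to a single bond, and C8-C5 drops to a single bond. S7-O4 is a single line on both sides of the arrow, so the drawing says nothing about that bond.

Start with the left-hand reactant, `CC(C)/[CH:9]=[S+:7]/[O-:4]`. Its chain of three heavy atoms runs C9, S7, O4. C9 carries one hydrogen and the isopropyl group and is double-bonded to S7; S7 bears a formal plus and O4 a formal minus. The chain ends are C9 and O4, and those are the atoms that pick up new neighbours. The other reactant, `C[C:5](C)=[CH:8]C(F)F`, offers one carbon-carbon double bond, C8-C5. C5 carries two methyl groups. C8 carries one hydrogen and the difluoromethyl group.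

The pairing to keep straight: C9 goes to C8, the carbon with the difluoromethyl group, and O4 goes to C5, the carbon with the two methyl groups. Walking round the product `CC(C)[C@@H:9]1[S:7][O:4][C:5](C)(C)[C@H:8]1C(F)F`: C9, S7, O4, C5, C8 and back to C9, a ring of five atoms. S7 sits between C9 and O4 and keeps both as neighbours, and O4 is bonded to C5 as well. The formal charges are gone from the product: S7 and O4 are both drawn neutral. C9 and C8 are stereocentres as drawn, each with one hydrogen. The isopropyl group stays on C9, and the difluoromethyl group stays on C8. This is a single reaction step from the two reactants to the ring. At the saddle point the reacting atoms form a ring of five atoms, and the arrangement is exo.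

Energies are electronic, at B3LYP-D3(BJ)/def2-SVP; the barrier is counted from the complex of the two partners; each number in a solvent rests on single points at the gas-phase geometries and is set against the gas phase; 0.5 kcal/mol or less counts as about the same. The calculation finds a barrier of 16.1 kcal/mol in the gas phase for this step. With the conductor-like model, acetonitrile raises the barrier by 0.2 kcal/mol; toluene raises it by 0.1 kcal/mol: both count as about the same as in the gas phase. With SMD, acetonitrile lowers the barrier by 0.2 kcal/mol; toluene leaves it unchanged to the tenth of a kcal/mol: both count as about the same as in the gas phase. Which of the two continuum models is used, the conductor-like one or SMD, moves the barrier by no more than 0.5 kcal/mol for either solvent. The charges are IAO charges. The labelled atoms are C9, S7 and O4 of the chain and C5 and C8 of the double bond; at them C9-C8 and O4-C5 form, C9-S7 and C8-C5 drop to a single bond, and S7-O4 is drawn single on both sides. At the transition state the labelled atoms bear 0.32 e less charge, signs aside, than at the reactant end of the path. Of every 100 steps computed alike whose labelled atoms bear over 0.10 e less charge, signs aside, at the transition state, acetonitrile in the conductor-like model lowers the barrier in 30, leaves it about the same in 35 and raises it in 35: this step is one of the 35 with about the same barrier; in SMD acetonitrile leaves this step's barrier about the same.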